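Look at what sits on the reacting atoms in `o1[cH:6][cH:2][cH:3][cH:4]1.O=C[CH:5]=[CH2:1]>>O=C[C@@H:5]1[C@H:4]2O[C@H:6]([CH:2]=[CH:3]2)[CH2:1]1`. The diene `[cH:3]1[cH:2][cH:6]o[cH:4]1` has only hydrogens on C4 and C6, and its ring oxygen joins those two carbons. The dienophile `[CH2:1]=[CH:5]C=O` has a bare methylene end at C1 and a formyl group on C5. Now swap it for `[CH2:1]=[CH:5][N+](=O)[O-]`: the methylene end stays, and a nitro group stands on C5. Call these the formyl member and the nitro member. Two bonds form, C6-C1 and C4-C5, while C2-C3 rises to a double bond and C1-C5, C2-C6 and C3-C4 drop to single bonds. So where does the change sit? Directly on C5, an atom that gains a bond.

What should the swap do to the barrier? The forecaster reasoned that the barrier would depend mainly on how strongly the dienophile would pull electron density out of the diene. The forecaster judged the nitro group to be the stronger acceptor of the two. The forecaster expected the nitro member to have the lower barrier and guessed a figure for the gap. Unless something else is named, an energy here is an electronic energy at ωB97M-V/def2-TZVP on geometries from B3LYP-D3(BJ)/def2-SVP in the gas phase and a barrier is counted from the separated molecules. On the order of the two members, the blind forecast that the nitro member would have the lower barrier holds: the barrier in electronic energy above the separated molecules at ωB97M-V/def2-TZVP//B3LYP-D3(BJ)/def2-SVP in the gas phase for the formyl member, 18.1 kcal/mol, is higher than that for the nitro member, 15.3 kcal/mol. The blind forecast of 3.0 kcal/mol for the gap by which the nitro member would lie below the other, both barriers taken in electronic energy above the separated molecules at ωB97M-V/def2-TZVP//B3LYP-D3(BJ)/def2-SVP in the gas phase, came out 0.2 kcal/mol too large, which counts as a hit. Between the two members, the barrier in electronic energy above the separated molecules at ωB97M-V/def2-TZVP//B3LYP-D3(BJ)/def2-SVP in the gas phase of the nitro member lies 2.8 kcal/mol below that of the formyl member.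

Now to the transition states, and you need one convention for them: by bond order is meant the Wiberg bond order in the IAO basis, at B3LYP-D3(BJ)/def2-SVP. The group stands on C5. The bond to ask about next is C4-C5. How long is it? In the optimised structures, C4-C5 at the transition state of the formyl member, 2.59 Å, is longer than that bond at the transition state of the nitro member, 2.41 Å. How far has it come? In the calculation, the share of its change in bond order that C4-C5 has made at the transition state of the formyl member, 23%, is smaller than that at the transition state of the nitro member, 29%. What about the other new bond, C6-C1? Take its computed length: C6-C1 at the transition state of the nitro member, 1.91 Å, is longer than that bond at the transition state of the formyl member, 1.84 Å. And its share of the change in bond order? Here, the share of its change in bond order that C6-C1 has made at the transition state of the formyl member, 62%, and that at the transition state of the nitro member, 58%, are about the same.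

Within each member, which bond has gone further? At the transition state of the formyl member, C4-C5 is less advanced than C6-C1, and C6-C1 is further along than C4-C5 at the transition state of the nitro member. Where does each transition state stand on the path? The transition state is central in both members. And where does the step end? As computed, the reaction energy in electronic energy between the separate, relaxed molecules of the two sides at ωB97M-V/def2-TZVP//B3LYP-D3(BJ)/def2-SVP in the gas phase for the nitro member, -16.6 kcal/mol, is lower than that for the formyl member, -11.5 kcal/mol.

Does the C6-C1 distance at the transition state go along with the barrier here?

In this pair the lower barrier in electronic energy above the separated molecules at ωB97M-V/def2-TZVP//B3LYP-D3(BJ)/def2-SVP in the gas phase goes with the longer C6-C1 distance at the transition state.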